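A: First sight of the structures: `CC(=O)N(C)[CH2:1][C:3](=[O:7])[N-:6][Br:8]>>CC(=O)N(C)[CH2:1][N:6]=[C:3]=[O:7].[Br-:8]`. The forecaster reasoned at once that C1 should migrate from C3 to N6 while bromide should leave N6.

B: What can anyone read off the drawing before any reasoning starts?

A: C1 is a methylene carbon joined to C3 and to an amide nitrogen. C3 carries the oxygen O7, and N6 carries the bromine Br8 and the formal negative charge. Comparing the two sides, C1-N6 forms, C1-C3 breaks and N6-Br8 breaks, while C3-N6 gains double-bond character. On the right, N6 stands between C1 and C3, and the bromine has left as a free ion.

B: The step drawn here, read from left to right, is a Hofmann rearrangement of an N-haloamide anion to an isocyanate and a halide ion. Where should C1 stand at the top of the path?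

A: The forecaster pictured C1 bridging C3 and N6, roughly midway between them. It expected C1-C3 to be stretched there and C1-N6 to be still long.

B: And what of the group that C1 carries along with it?

A: The forecaster reasoned that the bridging carbon should be partly cationic. It reasoned that the lone pair of the attached amide nitrogen should be partly tied up in the neighbouring carbonyl. That nitrogen should then offer C1 only limited stabilisation.

B: What should that mean for the height of the climb?

A: The forecaster judged that such a group would be a little better than a plain alkyl group and would stop short of a strongly donating one. It concluded that the barrier should stand clear of what a strong donor would allow.

B: And the overall look of the transition state?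

A: The forecaster concluded that bond breaking and bond making would both be advanced and that neither would be complete. It expected the loss of bromide to be only partly expressed at that point. It judged that the transition state should be central.

B: Now the optimised structures. What happens to the old carbon-carbon bond?

A: In the calculation the path opens with C1-C3 measuring 1.55 Å at the reactant end of the path and reaches C1-C3 measuring 1.79 Å at the transition state. The forecast of 1.92 Å for C1-C3 is 0.13 Å longer than the calculated value and counts as a hit.

B: And the new bond to nitrogen?

A: The optimised structure has C1-N6 measuring 2.20 Å. The forecast of 2.05 Å for C1-N6 is 0.15 Å shorter than the calculated value and counts as a hit. For scale, the path closes with C1-N6 measuring 1.45 Å at the product end of the path. Taken together, the two lengths at the transition state put C1 nearer to C3 than in the forecaster's roughly midway picture.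

B: What about the bond to bromine?

A: Here the path opens with N6-Br8 measuring 1.95 Å at the reactant end of the path and reaches N6-Br8 measuring 2.54 Å at the transition state.

B: Where does the charge sit on the two atoms of that bond?

A: Charges are IAO charges and bond orders are Wiberg bond orders in the IAO basis, at B3LYP-D3(BJ)/ma-def2-SVP (with p functions on hydrogen). The path opens with Br8 with a charge of -0.09 e at the reactant end of the path beside N6 with a charge of -0.58 e. The saddle region then has Br8 with a charge of -0.68 e at the transition state beside N6 with a charge of -0.39 e.

B: How far has each bond come, judged by bond order?

A: The optimised structure shows C1-N6 with a bond order of 0.19 and C1-C3 with a bond order of 0.53. Alongside these stand N6-Br8 with a bond order of 0.33, C3-N6 with a bond order of 1.79 and C3-O7 with a bond order of 1.58. Of the two breaking bonds, the bond order of N6-Br8 at the transition state, 0.33, is smaller than that of C1-C3, 0.53. For the forming bond, C1-N6 has covered 18% of the way to its product bond order at the transition state. For the two breaking bonds, C1-C3 has covered 41% of the way to its product bond order, and N6-Br8 has covered 64% of the way to its product bond order.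

B: Is there a single measure of the whole event?

A: On average the three forming and breaking bonds stand at 41% of their change in bond order, and the calculation reports a synchronicity of 0.72 at the transition state. Along the path C1-N6 lags behind C1-C3, and along the path C1-N6 lags behind N6-Br8. The blind forecast that the transition state would be central holds: the transition state is central. The path runs in one stage.

B: That leaves the energies. What separates the two sides of the drawing?

A: Unless something else is named, an energy here is an electronic energy at ωB97M-V/def2-TZVP on geometries from B3LYP-D3(BJ)/ma-def2-SVP (with p functions on hydrogen) in a conductor-like polarizable continuum model of water, and a barrier is counted from the reactant at its lowest located minimum; the geometries were optimised in that medium too. Between the two sides the calculation places a reaction energy of -37.2 kcal/mol in electronic energy between the separate, relaxed molecules of the two sides at ωB97M-V/def2-TZVP//B3LYP-D3(BJ)/ma-def2-SVP (with p functions on hydrogen) in a conductor-like polarizable continuum model of water.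

B: What does the continuum do to the climb?

A: Going from the gas phase to a conductor-like polarizable continuum model of water at B3LYP-D3(BJ)/ma-def2-SVP (with p functions on hydrogen), both on the geometries optimised in a conductor-like polarizable continuum model of water, in electronic energy, lowers the barrier, counted from the reactant at its lowest located minimum, by 4.2 kcal/mol.

B: And how high is the barrier across the levels?

A: The barrier in electronic energy above the reactant at its lowest located minimum in a conductor-like polarizable continuum model of water, always with the saddle point and the minima on both sides as optimised at B3LYP-D3(BJ)/ma-def2-SVP (with p functions on hydrogen), comes to 14.3 kcal/mol at B3LYP-D3(BJ)/ma-def2-SVP (with p functions on hydrogen), 18.9 kcal/mol at M06-2X/def2-TZVP, 16.8 kcal/mol at PBE0-D3(BJ)/def2-TZVP, 18.8 kcal/mol at ωB97X-D/def2-TZVP and 19.8 kcal/mol at ωB97M-V/def2-TZVP. The blind forecast of 24.0 kcal/mol for the barrier in electronic energy above the reactant at its lowest located minimum at ωB97M-V/def2-TZVP//B3LYP-D3(BJ)/ma-def2-SVP (with p functions on hydrogen) in a conductor-like polarizable continuum model of water lies 4.2 kcal/mol over the calculated value.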